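`FC(F)(F)[C:5](=[NH:4])[O:3][CH2:8]/[CH:1]=[CH:6]/C1CCC1`

The bonds of this step change in a ring of six atoms at the saddle point, N4, C5, O3, C8, C1 and C6, and the reaction as drawn is `FC(F)(F)[C:5](=[NH:4])[O:3][CH2:8]/[CH:1]=[CH:6]/C1CCC1>>FC(F)(F)[C:5]([NH:4][C@H:6](C1CCC1)[CH:1]=[CH2:8])=[O:3]`. As drawn, from left to right, this step is a [3,3]-sigmatropic rearrangement of an allylic imidate to an amide (the Overman type).

What must change, read from the structures alone? In the reactant, O3 links C5 to the carbon chain C8, C1, C6. C5 also carries the trifluoromethyl group and a double bond to N4, and C6 carries the cyclobutyl group. N4-C6 forms and O3-C8 breaks. C5-O3 rises to a double bond and N4-C5 drops to a single bond. In the chain, C8-C1 rises to a double bond and C1-C6 drops to a single bond.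

Where was the saddle point found? It and the minima on both sides were optimised at B3LYP-D3(BJ)/def2-SVP. The saddle point has the chair shape. Every other level in this text is a single point on those geometries. Two questions are open. How high is the barrier at each of these levels, and what energy separates reactant from product at each?

For the energies, unless something else is named, an energy here is an electronic energy at B3LYP-D3(BJ)/def2-SVP in the gas phase and a barrier is counted from the reactant at its lowest located minimum.

What does each other level do to the barrier? To start, in electronic energy in the gas phase, the change from B3LYP-D3(BJ)/def2-SVP to B3LYP/6-31G(d)//B3LYP-D3(BJ)/def2-SVP raises the barrier, counted from the reactant at its lowest located minimum, by 2.9 kcal/mol. Next, in electronic energy in the gas phase, the change from B3LYP-D3(BJ)/def2-SVP to PBE0-D3(BJ)/def2-SVP//B3LYP-D3(BJ)/def2-SVP raises the barrier, counted from the reactant at its lowest located minimum, by 4.3 kcal/mol, and in electronic energy in the gas phase, the change from B3LYP-D3(BJ)/def2-SVP to PBE0-D3(BJ)/def2-TZVP//B3LYP-D3(BJ)/def2-SVP raises the barrier, counted from the reactant at its lowest located minimum, by 3.1 kcal/mol. Two levels remain. Of these, in electronic energy in the gas phase, the change from B3LYP-D3(BJ)/def2-SVP to ωB97X-D/def2-SVP//B3LYP-D3(BJ)/def2-SVP raises the barrier, counted from the reactant at its lowest located minimum, by 6.8 kcal/mol. Last of all, in electronic energy in the gas phase, the change from B3LYP-D3(BJ)/def2-SVP to M06-2X/def2-TZVP//B3LYP-D3(BJ)/def2-SVP raises the barrier, counted from the reactant at its lowest located minimum, by 7.3 kcal/mol.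

How high, then, does the barrier stand, level by level? The sequence opens with a barrier that comes to 29.4 kcal/mol above the reactant at its lowest located minimum, in electronic energy at B3LYP-D3(BJ)/def2-SVP in the gas phase. Next stands a barrier that comes to 32.3 kcal/mol above the reactant at its lowest located minimum, in electronic energy at B3LYP/6-31G(d)//B3LYP-D3(BJ)/def2-SVP in the gas phase. The following pair consists of a barrier that comes to 33.7 kcal/mol above the reactant at its lowest located minimum, in electronic energy at PBE0-D3(BJ)/def2-SVP//B3LYP-D3(BJ)/def2-SVP in the gas phase and a barrier that comes to 32.5 kcal/mol above the reactant at its lowest located minimum, in electronic energy at PBE0-D3(BJ)/def2-TZVP//B3LYP-D3(BJ)/def2-SVP in the gas phase. Then comes a barrier that comes to 36.2 kcal/mol above the reactant at its lowest located minimum, in electronic energy at ωB97X-D/def2-SVP//B3LYP-D3(BJ)/def2-SVP in the gas phase. The sequence closes with a barrier that comes to 36.7 kcal/mol above the reactant at its lowest located minimum, in electronic energy at M06-2X/def2-TZVP//B3LYP-D3(BJ)/def2-SVP in the gas phase.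

What separates the two ends of the step, `N=C(OC/C=C/C1CCC1)C(F)(F)F` and `C=C[C@H](NC(=O)C(F)(F)F)C1CCC1`? In the same order of levels, the calculation opens with a reaction energy that comes to -19.5 kcal/mol between the reactant and the product, each at its lowest located minimum, in electronic energy at B3LYP-D3(BJ)/def2-SVP in the gas phase. Next stands a reaction energy that comes to -13.2 kcal/mol between the reactant and the product, each at its lowest located minimum, in electronic energy at B3LYP/6-31G(d)//B3LYP-D3(BJ)/def2-SVP in the gas phase. The following pair consists of a reaction energy that comes to -19.9 kcal/mol between the reactant and the product, each at its lowest located minimum, in electronic energy at PBE0-D3(BJ)/def2-SVP//B3LYP-D3(BJ)/def2-SVP in the gas phase and a reaction energy that comes to -16.5 kcal/mol between the reactant and the product, each at its lowest located minimum, in electronic energy at PBE0-D3(BJ)/def2-TZVP//B3LYP-D3(BJ)/def2-SVP in the gas phase. Then comes a reaction energy that comes to -21.0 kcal/mol between the reactant and the product, each at its lowest located minimum, in electronic energy at ωB97X-D/def2-SVP//B3LYP-D3(BJ)/def2-SVP in the gas phase. The sequence closes with a reaction energy that comes to -15.0 kcal/mol between the reactant and the product, each at its lowest located minimum, in electronic energy at M06-2X/def2-TZVP//B3LYP-D3(BJ)/def2-SVP in the gas phase.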